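Look first at what sits on the reacting atoms of `CCO[C@@H:2]([CH:1]=[CH2:6])[O:8][C:9](C)=[CH2:7]`. C2 carries an ethoxy group and is bonded to O8 as well, while C9 carries a methyl group. On one side of O8 you have the vinyl pair C1 and C6, on the other the pair C9 and C7. What has to happen to reach `CCO/[CH:2]=[CH:1]/[CH2:6][CH2:7][C:9](C)=[O:8]`? C7-C6 forms and O8-C2 breaks. C9-O8 rises to a double bond, and C2-C1 rises to a double bond. C7-C9 drops to a single bond, and C1-C6 drops to a single bond. At the transition state the reacting atoms form a ring of six atoms, in a chair shape.

How high would you put the barrier from the drawing alone? The forecaster reasoned that the ethoxy oxygen on C2 would stabilise positive charge growing on that carbon as its bond to O8 stretches. It also thought that this oxygen should weaken that bond already in the reactant. The methyl group on C9 was expected to help the developing carbonyl. Both groups should therefore bring the barrier below that of the unsubstituted parent. For the reaction energy, the forecaster argued that trading a carbon-carbon pi bond for a carbon-oxygen pi bond should pay well. The trade of the sigma bonds was expected to cost something. The forecaster judged that the new enol ether would help the product side, while the lost acetal would count against it.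

Now you need a convention: unless something else is named, an energy here is an electronic energy at ωB97M-V/def2-TZVP on geometries from B3LYP-D3(BJ)/def2-SVP in the gas phase, and a barrier is counted from the reactant at its lowest located minimum. For the saddle point the calculation gives a barrier of 29.2 kcal/mol in electronic energy above the reactant at its lowest located minimum at ωB97M-V/def2-TZVP//B3LYP-D3(BJ)/def2-SVP in the gas phase. On the height of the climb, the blind forecast of 24.0 kcal/mol for the barrier in electronic energy above the reactant at its lowest located minimum at ωB97M-V/def2-TZVP//B3LYP-D3(BJ)/def2-SVP in the gas phase came out 5.2 kcal/mol too low. The blind forecast of -20.0 kcal/mol for the reaction energy in electronic energy between the separate, relaxed molecules of the two sides at ωB97M-V/def2-TZVP//B3LYP-D3(BJ)/def2-SVP in the gas phase came out 0.8 kcal/mol too low, which counts as a hit.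

From where else can you count? The same saddle point shows a barrier of 24.3 kcal/mol in electronic energy above the minimum at the reactant end of the path at ωB97M-V/def2-TZVP//B3LYP-D3(BJ)/def2-SVP in the gas phase.

And what do other levels say on the same geometries? Set side by side, the barrier in electronic energy above the reactant at its lowest located minimum in the gas phase, always with the saddle point and the minima on both sides as optimised at B3LYP-D3(BJ)/def2-SVP, comes to 22.7 kcal/mol at B3LYP-D3(BJ)/def2-SVP, 30.3 kcal/mol at M06-2X/6-31G(d), 25.7 kcal/mol at PBE0-D3(BJ)/def2-SVP, 29.5 kcal/mol at ωB97X-D/def2-SVP and 29.2 kcal/mol at ωB97M-V/def2-TZVP. Take the shifts one at a time: in electronic energy in the gas phase, the change from B3LYP-D3(BJ)/def2-SVP to PBE0-D3(BJ)/def2-SVP//B3LYP-D3(BJ)/def2-SVP raises the barrier, counted from the reactant at its lowest located minimum, by 3.0 kcal/mol. Next, in electronic energy in the gas phase, the change from B3LYP-D3(BJ)/def2-SVP to ωB97X-D/def2-SVP//B3LYP-D3(BJ)/def2-SVP raises the barrier, counted from the reactant at its lowest located minimum, by 6.8 kcal/mol. Finally, in electronic energy in the gas phase, the change from B3LYP-D3(BJ)/def2-SVP to M06-2X/6-31G(d)//B3LYP-D3(BJ)/def2-SVP raises the barrier, counted from the reactant at its lowest located minimum, by 7.6 kcal/mol.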